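`N#Cc1ccc([N:2]=[N+:6]=[N-:8])cc1.C/[CH:7]=[CH:3]/CC#N`

The bonds N2-C3 and N8-C7 have to be made, and none has to break outright, in `N#Cc1ccc([N:2]=[N+:6]=[N-:8])cc1.C/[CH:7]=[CH:3]/CC#N>>C[C@H:7]1[N:8]=[N:6][N:2](c2ccc(C#N)cc2)[C@@H:3]1CC#N`. Drawn double on the left, C3-C7 drops to a single bond, and N2-N6 drops to a single bond as well. N6-N8 is drawn double on both sides. The product holds a ring of five atoms. What sits on the reacting atoms? N2 carries a benzene ring with a cyano group at the opposite ring position, C3 carries a cyanomethyl group, and C7 carries a methyl group. The step drawn here, read from left to right, is a 1,3-dipolar cycloaddition of an azide to an alkene. Partner A is `N#Cc1ccc([N:2]=[N+:6]=[N-:8])cc1`, which bears N2, N6 and N8, and partner B is `C/[CH:7]=[CH:3]/CC#N`, which bears C3 and C7.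

Several things remain open. How long are the new bonds at the transition state, and how far have they come? Which partner gives electrons to the other? What does it cost to bend each partner into shape? How high is the barrier, and where does the step end?

Begin with the geometry. The optimised structure has lengths of 2.18 Å for N2-C3 and 2.08 Å for N8-C7 at the transition state. The finished ring has N2-C3 measuring 1.46 Å at the product end of the path and N8-C7 measuring 1.48 Å. Distances are one measure; how much bonding do they carry? By bond order is meant the Wiberg bond order in the IAO basis, by charge the IAO charge, at B3LYP-D3(BJ)/def2-SVP. Read that way, the saddle point has N2-C3 with a bond order of 0.31 at the transition state and N8-C7 with a bond order of 0.39. The bonds already present need checking too: the same structure has C3-C7 with a bond order of 1.49, N2-N6 with a bond order of 1.35 and N6-N8 with a bond order of 2.10. Where between the two ends does this structure lie? On average the two forming bonds stand at 36% of their change in bond order, and the transition state is early. Is there any resting point on the way? The path has a single stage, and the saddle point shows a single imaginary frequency of 377i cm-1.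

Now the electrons. Charge has moved between the molecules: partner B has given up 0.10 e of charge at the transition state, and partner A has taken up 0.10 e of charge at the transition state. The frontier orbitals give a second reading: the gap from the HOMO of partner A to the LUMO of partner B at B3LYP-D3(BJ)/def2-SVP, 7.0 eV, is larger than the gap from the HOMO of partner B to the LUMO of partner A at B3LYP-D3(BJ)/def2-SVP, 5.1 eV.

Now the energies. The level is ωB97X-D/def2-SVP//B3LYP-D3(BJ)/def2-SVP in the gas phase, the energies are given in electronic energy and a barrier is counted from the complex of the two partners, unless something else is named. The calculation finds a barrier that comes to 25.4 kcal/mol in electronic energy above the complex of the two partners at ωB97X-D/def2-SVP//B3LYP-D3(BJ)/def2-SVP in the gas phase. What does the bending cost each partner? The electronic distortion energy of partner B at B3LYP-D3(BJ)/def2-SVP in the gas phase, 9.7 kcal/mol, is smaller than that of partner A, 23.8 kcal/mol. Counted from the separated molecules, what makes up the climb? The 23.8 kcal/mol of electronic energy to distort partner A, the 9.7 kcal/mol of electronic energy to distort partner B and the electronic interaction energy of -20.5 kcal/mol between them add up to the barrier of 13.0 kcal/mol in electronic energy above the separated molecules at B3LYP-D3(BJ)/def2-SVP in the gas phase. The last question is where the step ends. The path closes with a reaction energy that comes to -26.6 kcal/mol in electronic energy between the minima at the two ends of the path at ωB97X-D/def2-SVP//B3LYP-D3(BJ)/def2-SVP in the gas phase.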